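In `Fc1c(F)c(F)c(C(c2c(F)c(F)c(F)c(F)c2F)[S@@H+:2][SiH2-:6])c(F)c1F>>Fc1c(F)c(F)c(C(c2c(F)c(F)c(F)c(F)c2F)[S:2][SiH3:6])c(F)c1F`, Si6-H2 has to form and S2-H2 has to break. As drawn, from left to right, this step is a shift of a hydrogen from sulfur to silicon in the Lewis adduct of a silylene with a single thiol molecule, the second half of the insertion into the S-H bond, computed in the gas phase.

What stands on the reacting atoms? S2 carries H2, Si6 and a carbon atom, and that carbon bears two six-membered rings with five fluorine atoms on each. Si6 carries two hydrogens besides its bond to S2. As drawn, S2 has a formal positive charge and Si6 a formal negative charge. The product shows neither formal charge, and its silicon holds three hydrogens. S2 and Si6 are joined on both sides of the arrow, so the hydrogen moves between two atoms that stay bonded.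

How long are the two bonds at the ends of the path? The optimised structures have S2-H2 measuring 1.35 Å at the reactant end of the path and Si6-H2 measuring 1.49 Å at the product end of the path. These two lengths are the reference for the saddle point.

What happens to these lengths at the saddle point? The structure there has 1.67 Å for Si6-H2 and 1.61 Å for S2-H2 at the transition state.

How far has each bond changed at that point? Throughout, by bond order is meant the Wiberg bond order in the IAO basis, by charge the IAO charge, at B3LYP-D3(BJ)/def2-SVP. The calculation finds Si6-H2 with a bond order of 0.52 at the transition state and S2-H2 with a bond order of 0.45. Si6-H2 has covered 55% of the way to its product bond order, and S2-H2 has covered 55% of the way to its product bond order. Which of the two has come further? At the transition state, Si6-H2 and S2-H2 are about equally far along. The two heavy atoms between which H2 moves stand at Si6-S2 with a bond order of 0.76 at the transition state.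

Where does this saddle point lie between reactant and product, and does anything else happen along the way? The transition state is central, and along the path the bonds change in one stage.

What becomes of the formal charges as the hydrogen crosses over? On the silicon atom the calculation places -0.07 e on Si6 at the reactant end of the path and 0.18 e on Si6 at the transition state. On the sulfur atom the pair is 0.22 e on S2 at the reactant end of the path and -0.01 e on S2 at the transition state.

How high is the climb to this structure? For the energies, unless something else is named, barriers are counted from the minimum at the reactant end of the path and given in electronic energy, in the gas phase, at PBE0-D3(BJ)/def2-TZVP//B3LYP-D3(BJ)/def2-SVP. The step needs a barrier of 14.0 kcal/mol in electronic energy above the minimum at the reactant end of the path at PBE0-D3(BJ)/def2-TZVP//B3LYP-D3(BJ)/def2-SVP in the gas phase.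

What does a surrounding continuum do to that climb? At B3LYP-D3(BJ)/def2-SVP, in electronic energy, the SMD (solvation model based on density) continuum model of toluene in place of the gas phase raises the barrier, counted from the reactant at its lowest located minimum, by 1.4 kcal/mol. For the second medium, at B3LYP-D3(BJ)/def2-SVP, in electronic energy, the SMD (solvation model based on density) continuum model of acetonitrile in place of the gas phase raises the barrier, counted from the reactant at its lowest located minimum, by 3.4 kcal/mol.

Where, then, does the step end? The path closes with a reaction energy that comes to -46.1 kcal/mol in electronic energy between the minima at the two ends of the path at PBE0-D3(BJ)/def2-TZVP//B3LYP-D3(BJ)/def2-SVP in the gas phase.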